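`CC(C)S[C:7]([O:1][CH2:2][CH:5]=[CH2:9])=[S:8]`

S8-C9 has to form and O1-C2 has to break in the reaction `CC(C)S[C:7]([O:1][CH2:2][CH:5]=[CH2:9])=[S:8]>>CC(C)S[C:7](=[O:1])[S:8][CH2:9][CH:5]=[CH2:2]`. On the left, O1 carries the three-carbon allyl chain C2, C5, C9, with its double bond between C5 and C9. O1 also joins that chain to C7, which bears S8 through a double bond and the sulfur of the isopropyl thio group through a single bond. On the right, the chain is attached to S8 through C9, and C2 has become the methylene end of the new double bond. The drawn structures call for further changes in the same step: C7-O1 rises to a double bond, S8-C7 drops to a single bond, C2-C5 rises to a double bond, and C5-C9 drops to a single bond. The isopropyl group and its sulfur stand unchanged on both sides.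

The step drawn here, read from left to right, is a [3,3] rearrangement of an O-allylic thiono compound to the S-allylic thiolo compound, drawn as one step.

At the saddle point the reacting atoms O1, C2, C5, C9, S8 and C7 form a ring of six atoms, in a boat shape. That saddle point and the minima on both sides were optimised at B3LYP-D3(BJ)/def2-SVP, and every other level named below is a single point on those geometries. How high is the barrier, what does each single-point level give for it, and how large is the shift from one level to the next?

The setting, unless another is named: electronic energy, B3LYP-D3(BJ)/def2-SVP, the gas phase, with a barrier measured from the reactant at its lowest located minimum. The optimised structures carry a barrier that comes to 25.9 kcal/mol above the reactant at its lowest located minimum, in electronic energy at B3LYP-D3(BJ)/def2-SVP in the gas phase. A single point on the same geometries gives a barrier that comes to 27.7 kcal/mol above the reactant at its lowest located minimum, in electronic energy at B3LYP/def2-SVP//B3LYP-D3(BJ)/def2-SVP in the gas phase. A further single point gives a barrier that comes to 28.8 kcal/mol above the reactant at its lowest located minimum, in electronic energy at PBE0-D3(BJ)/def2-SVP//B3LYP-D3(BJ)/def2-SVP in the gas phase.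

What energy separates the product from the reactant? The optimised minima carry a reaction energy of -13.4 kcal/mol between the reactant and the product, each at its lowest located minimum, in electronic energy at B3LYP-D3(BJ)/def2-SVP in the gas phase. The single point on those minima yields a reaction energy of -13.7 kcal/mol between the reactant and the product, each at its lowest located minimum, in electronic energy at B3LYP/def2-SVP//B3LYP-D3(BJ)/def2-SVP in the gas phase. The further single point yields a reaction energy of -13.5 kcal/mol between the reactant and the product, each at its lowest located minimum, in electronic energy at PBE0-D3(BJ)/def2-SVP//B3LYP-D3(BJ)/def2-SVP in the gas phase.

What shifts separate these barriers from the one at the geometry's own level? The dispersion term is part of that level, and it comes as an amount of its own. At B3LYP-D3(BJ)/def2-SVP, in electronic energy, the D3(BJ) dispersion term lowers the barrier, counted from the reactant at its lowest located minimum, by 1.8 kcal/mol. The remaining single-point level stands beside it. In electronic energy in the gas phase, the change from B3LYP-D3(BJ)/def2-SVP to PBE0-D3(BJ)/def2-SVP//B3LYP-D3(BJ)/def2-SVP raises the barrier, counted from the reactant at its lowest located minimum, by 2.9 kcal/mol.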